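`CCC[S@@:5](=[O:1])[S:6][CH2:4]C`

Let us read this one from the drawing, before any energy comes into it. On the left you have two sulfur atoms bonded to each other. S5 carries a propyl chain and a double bond to O1, and S6 carries an ethyl group. What sits next to S6? C4, the carbon of that ethyl group bonded to S6, and it bears a methyl group and H4. Here is the whole step: `CCC[S@@:5](=[O:1])[S:6][CH2:4]C>>CCC[S:5][OH:1].C[CH:4]=[S:6]`.

Which bonds change? Watch H4: it leaves C4 and lands on O1, so H4-C4 breaks and H4-O1 forms. S6-S5 breaks as well. C4-S6 rises to a double bond, and S5-O1 drops to a single bond. What do you have on the right, then? One molecule has the propyl chain on S5, with O1 on S5 and the former H4 on O1. The other has C4 and S6 joined by a double bond. As drawn, from left to right, this step is a syn elimination of a thiosulfinate over five centres, giving a thiocarbonyl compound and a sulfenic acid. At the saddle point, H4, O1, S5, S6 and C4 form a ring of five atoms.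

The saddle point and the minima on both sides were optimised at B3LYP-D3(BJ)/def2-SVP in gas phase. Every other level you meet here is a single point on those structures. What is open? How high is the barrier at each level, and how far does the number differ from level to level?

Unless something else is named, an energy here is an electronic energy at B3LYP-D3(BJ)/def2-SVP in the gas phase and a barrier is counted from the reactant at its lowest located minimum. Start with the level of the optimisation, where the calculation gives a 17.8 kcal/mol barrier at B3LYP-D3(BJ)/def2-SVP in the gas phase, in electronic energy, above the reactant at its lowest located minimum. The first single point brings a 24.9 kcal/mol barrier at PBE0-D3(BJ)/def2-TZVP//B3LYP-D3(BJ)/def2-SVP in the gas phase, in electronic energy, above the reactant at its lowest located minimum. Keep the basis set and change the functional, and you have a 28.3 kcal/mol barrier at ωB97X-D/def2-TZVP//B3LYP-D3(BJ)/def2-SVP in the gas phase, in electronic energy, above the reactant at its lowest located minimum. Keep that functional and change the basis set, and you read a 23.0 kcal/mol barrier at ωB97X-D/6-311+G(d,p)//B3LYP-D3(BJ)/def2-SVP in the gas phase, in electronic energy, above the reactant at its lowest located minimum.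

Now the two sides of the equation, taken as separate molecules. What lies between them? The optimised structures yield a reaction energy of 15.9 kcal/mol at B3LYP-D3(BJ)/def2-SVP in the gas phase, in electronic energy, between the separate, relaxed molecules of the two sides. In the same order of levels, the single points bring a reaction energy of 25.6 kcal/mol at PBE0-D3(BJ)/def2-TZVP//B3LYP-D3(BJ)/def2-SVP in the gas phase, in electronic energy, between the separate, relaxed molecules of the two sides. Next comes a reaction energy of 20.2 kcal/mol at ωB97X-D/def2-TZVP//B3LYP-D3(BJ)/def2-SVP in the gas phase, in electronic energy, between the separate, relaxed molecules of the two sides. The remaining level has a reaction energy of 10.6 kcal/mol at ωB97X-D/6-311+G(d,p)//B3LYP-D3(BJ)/def2-SVP in the gas phase, in electronic energy, between the separate, relaxed molecules of the two sides.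

How large is each shift in the barrier, then? Take the levels once again in that order. Going from B3LYP-D3(BJ)/def2-SVP to PBE0-D3(BJ)/def2-TZVP//B3LYP-D3(BJ)/def2-SVP, in electronic energy in the gas phase, raises the barrier, counted from the reactant at its lowest located minimum, by 7.1 kcal/mol. Turning to the second single point, going from B3LYP-D3(BJ)/def2-SVP to ωB97X-D/def2-TZVP//B3LYP-D3(BJ)/def2-SVP, in electronic energy in the gas phase, raises the barrier, counted from the reactant at its lowest located minimum, by 10.5 kcal/mol. And for the third, going from B3LYP-D3(BJ)/def2-SVP to ωB97X-D/6-311+G(d,p)//B3LYP-D3(BJ)/def2-SVP, in electronic energy in the gas phase, raises the barrier, counted from the reactant at its lowest located minimum, by 5.2 kcal/mol.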